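`C[C:5](C)=[CH:4][NH:2][CH:8](N)[NH2:3]`

Six atoms carry all the change in this step, and at the saddle point they close up into a ring of six: H3, N3, C8, N2, C4 and C5. The starting material is `CC(C)=CNC(N)N`, written with labels as `C[C:5](C)=[CH:4][NH:2][CH:8](N)[NH2:3]`. In it C8 bears three nitrogen atoms. One of them is N2, which links C8 to the alkene carbon C4. Another is N3, an amino nitrogen that holds H3. The far end of the alkene, C5, carries two methyl groups.

Going round the ring, the bookkeeping is simple. The hydrogen H3 leaves nitrogen and lands on carbon: N3-H3 breaks and C5-H3 forms. The link between the two parts of the molecule, C8-N2, breaks, so one molecule becomes two. The remaining three bonds of the ring trade places. C8-N3 rises to a double bond, N2-C4 rises to a double bond, and C5-C4 drops to a single bond. What comes out is `[H]/[N:3]=[CH:8]/N`, which keeps the untouched amino group on C8, and the imine `[H]/[N:2]=[CH:4]\[CH:5](C)C`, in which C5 now has the new hydrogen next to its two methyl groups.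

For anyone who reads a barrier in a paper, the practical questions come next. How high is the climb to this six-membered saddle point? How does the answer depend on the level named beside it? And what does the dispersion term do here? The saddle point and the minima on both sides were optimised at B3LYP-D3(BJ)/def2-SVP; the other levels are single points on those geometries. A word on conventions: barriers are counted from the minimum at the reactant end of the path; unless something else is named they are given in electronic energy, in the gas phase, at B3LYP-D3(BJ)/def2-SVP.

The shifts come before the barriers. Starting with the dispersion term, at B3LYP-D3(BJ)/def2-SVP, in electronic energy, the D3(BJ) dispersion term lowers the barrier, counted from the minimum at the reactant end of the path, by 2.9 kcal/mol. Next in line, going from B3LYP-D3(BJ)/def2-SVP to M06-2X/def2-TZVP//B3LYP-D3(BJ)/def2-SVP, in electronic energy in the gas phase, raises the barrier, counted from the minimum at the reactant end of the path, by 8.4 kcal/mol. For the remaining level, going from B3LYP-D3(BJ)/def2-SVP to ωB97M-V/def2-TZVP//B3LYP-D3(BJ)/def2-SVP, in electronic energy in the gas phase, raises the barrier, counted from the minimum at the reactant end of the path, by 8.4 kcal/mol.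

Now the heights themselves. According to the calculation, the barrier in electronic energy above the minimum at the reactant end of the path in the gas phase, always with the saddle point and the minima on both sides as optimised at B3LYP-D3(BJ)/def2-SVP, comes to 32.7 kcal/mol at B3LYP-D3(BJ)/def2-SVP, 35.6 kcal/mol at B3LYP/def2-SVP, 41.2 kcal/mol at M06-2X/def2-TZVP and 41.2 kcal/mol at ωB97M-V/def2-TZVP.

The other thing worth asking is what the fragmentation costs or returns from one end of the path to the other. The geometry's own level yields a 1.5 kcal/mol reaction energy in electronic energy between the minima at the two ends of the path at B3LYP-D3(BJ)/def2-SVP in the gas phase. Leaving the dispersion term out, the calculation finds a 1.8 kcal/mol reaction energy in electronic energy between the minima at the two ends of the path at B3LYP/def2-SVP//B3LYP-D3(BJ)/def2-SVP in the gas phase. The third level in the series has a 2.8 kcal/mol reaction energy in electronic energy between the minima at the two ends of the path at M06-2X/def2-TZVP//B3LYP-D3(BJ)/def2-SVP in the gas phase. The series closes with a 1.3 kcal/mol reaction energy in electronic energy between the minima at the two ends of the path at ωB97M-V/def2-TZVP//B3LYP-D3(BJ)/def2-SVP in the gas phase.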